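Start with what hangs on the reacting atoms. In `CO[C:6](=O)[CH-:8]S(C)(=O)=O` the negative charge is drawn on C8, and C8 carries one hydrogen, the ester carbon C6 and a methylsulfonyl group. The sulfur of that group holds two oxygens and a methyl. In `CO[C:1](=O)[C:7](Br)=[CH2:2]` the double bond runs from C2, a methylene end with two hydrogens, to C7. C7 carries a bromine and the ester carbon C1, and C1 holds a carbonyl oxygen and a methoxy group. So C2 has nothing on it but hydrogen, while C7 bears both substituents. Both partners carry a methyl ester, one on C6 and one on C1.

The product side is `CO[C:6](=O)[C@@H:8](S(C)(=O)=O)[CH2:2]/[C:7](Br)=[C:1](\[O-])OC`. One bond forms and none breaks: C8-C2 is the new bond. C2-C7 drops to a single bond, as does the carbonyl bond at C1, and C7-C1 rises to a double bond. The negative charge, drawn on C8 at the start, is now drawn on the oxygen attached to C1. The bromine stays on C7, and C8 keeps its hydrogen, its ester and its sulfonyl group.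

The step drawn here, read from left to right, is a conjugate addition to an unsaturated carbonyl compound.

On the numbers that come next, the level here is B3LYP-D3(BJ)/ma-def2-SVP (with p functions on hydrogen) in a conductor-like polarizable continuum model of dimethyl sulfoxide and the kind of energy electronic energy, save where another is named; a barrier is measured from the complex of the two partners; the geometries were optimised in that medium too. Also, by bond order is meant the Wiberg bond order in the IAO basis, by charge the IAO charge. The path has a single stage.

The bond to watch is C8-C2, which joins the carbon bearing the sulfonyl group to the methylene end. For these two atoms, once 51% of the stretch of the path in which the bonds change lies behind, the electronic energy at B3LYP-D3(BJ)/ma-def2-SVP (with p functions on hydrogen) in a conductor-like polarizable continuum model of dimethyl sulfoxide has come to 5.3 kcal/mol above the complex of the two partners; C8-C2 measures 2.30 Å (bond order 0.29).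

Where does the transition state lie? The transition state lies at 58% of the stretch of the path in which the bonds change. And what stage has the new bond reached at that point? At the transition state the forming bond stands at 39% of its change in bond order; under 40% counts as early and over 60% as late, so it is early; the per cent of the stretch measures something else, the place on the way. What does it cost to get over the top? The calculation gives a barrier in electronic energy above the complex of the two partners at B3LYP-D3(BJ)/ma-def2-SVP (with p functions on hydrogen) in a conductor-like polarizable continuum model of dimethyl sulfoxide that comes to 5.4 kcal/mol. Alongside it stands a barrier in electronic energy above the complex of the two partners at ωB97M-V/def2-TZVP//B3LYP-D3(BJ)/ma-def2-SVP (with p functions on hydrogen) in a conductor-like polarizable continuum model of dimethyl sulfoxide that comes to 10.2 kcal/mol.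

At what point does C8-C2 reach the middle of its change? C8-C2 reaches half of its change at 66% of the stretch of the path in which the bonds change.

Then look at C8 and C2 again: once 73% of the stretch of the path in which the bonds change lies behind, the electronic energy at B3LYP-D3(BJ)/ma-def2-SVP (with p functions on hydrogen) in a conductor-like polarizable continuum model of dimethyl sulfoxide has come to 4.3 kcal/mol above the complex of the two partners; C8-C2 measures 2.00 Å (bond order 0.60).

The point at 73% of that stretch is not the path's end: its energy stands 13.6 kcal/mol above the minimum at the product end of the path. The step as a whole comes with a -9.3 kcal/mol reaction energy in electronic energy between the minima at the two ends of the path at B3LYP-D3(BJ)/ma-def2-SVP (with p functions on hydrogen) in a conductor-like polarizable continuum model of dimethyl sulfoxide.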